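Which bonds have to be made and broken here? Read them off the reaction as drawn: `CC(=O)O[C:5]1=[C:4](C)[N:10](C)[C:1](=[O:8])[C:2]1=[O:7]>>CC(=O)O[C:5](/[C:4](C)=[N:10]/C)=[C:2]=[O:7].[C-:1]#[O+:8]`. Two bonds break, N10-C1 and C1-C2, and no bond forms between atoms that were apart; everything else is a change of bond order.

What are you starting from? The reactant `CC(=O)O[C:5]1=[C:4](C)[N:10](C)[C:1](=[O:8])[C:2]1=[O:7]` is a five-membered ring of C1, C2, C5, C4 and N10. Go round it with me. C1 carries O8 as a carbonyl group, C2 carries O7 as a carbonyl group, C5 bears the acetoxy group, C4 bears a methyl group, N10 bears another methyl group, and C5 and C4 share the double bond of the ring.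

What leaves? C1 and O8 leave as carbon monoxide, `[C-:1]#[O+:8]`. In the ring C1 is bonded to N10 and to C2, so the ring opens at both of those bonds, and C1-O8 rises to a triple bond.

Now count the bonds at the two open ends. N10 ends with two neighbours, C4 and its methyl carbon, and N10-C4 rises to a double bond. That gives an imine unit, and C5-C4 drops to a single bond. At the other end C2 has C5 and O7 as its two neighbours, and C2-C5 rises to a double bond. C2-O7 is drawn double on both sides. The open-chain product `C/[N:10]=[C:4](\C)[C:5](=[C:2]=[O:7])OC(C)=O` therefore holds a ketene unit made of C5, C2 and O7, and C5 bears the acetoxy group and C4.

How high is the barrier to all this?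

Each number in a solvent rests on single points at the gas-phase geometries, in electronic energy at B3LYP-D3(BJ)/def2-SVP, and is set against the gas phase; the barrier is counted from the minimum at the reactant end of the path; up to 0.5 kcal/mol counts as about the same.

For this opening of the ring the calculation finds a barrier of 51.3 kcal/mol in the gas phase.

Acetonitrile raises the barrier by 5.6 kcal/mol in the conductor-like model and raises it by 7.5 kcal/mol in SMD.

The acetyl carbonyl group of the acetoxy substituent on C5 stands outside the bonds that change.

Toluene raises the barrier by 3.0 kcal/mol in the conductor-like model and raises it by 4.9 kcal/mol in SMD.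

The methyl groups on C4 and N10 likewise stay in place in the product.

Acetonitrile leaves the barrier 2.6 kcal/mol above where toluene leaves it, both in the conductor-like model.

By charge is meant the IAO charge.

The labelled atoms are the ring atoms C1, C2, C4, C5 and N10 with the carbonyl oxygens O7 and O8; at them N10-C1 and C1-C2 break, N10-C4 and C2-C5 rise to a double bond, C5-C4 drops to a single bond, and C1-O8 rises to a triple bond.

At the transition state the labelled atoms bear 0.25 e less charge, signs aside, than at the reactant end of the path.

Take 100 steps computed alike whose labelled atoms bear over 0.10 e less charge, signs aside, at the transition state: acetonitrile in the conductor-like model lowers the barrier in 31 of them, leaves it about the same in 37 and raises it in 32; this step is among the 32 with the higher barrier; in SMD acetonitrile raises this step's barrier.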